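`CN(C)C(=O)[C:9]1=[CH:5][C@H:10]2[CH:4]=[CH:11][C@@H:6]1[CH2:3][CH2:8]2`

C10-C8 and C6-C3 are the two bonds that have to break in this reaction: `CN(C)C(=O)[C:9]1=[CH:5][C@H:10]2[CH:4]=[CH:11][C@@H:6]1[CH2:3][CH2:8]2>>CN(C)C(=O)[c:9]1[cH:5][cH:10][cH:4][cH:11][cH:6]1.[CH2:3]=[CH2:8]`. As drawn, from left to right, this step is a retro-Diels-Alder loss of an alkene from a bicyclooctadiene to an arene.

What holds these atoms in the reactant? `CN(C)C(=O)[C:9]1=[CH:5][C@H:10]2[CH:4]=[CH:11][C@@H:6]1[CH2:3][CH2:8]2` is a bicyclic molecule with two bridgehead carbons, C10 and C6, each bearing one hydrogen. Three bridges of two atoms join them. One bridge runs from C10 through C5 and C9 to C6, with C5-C9 drawn as a double bond. A second runs from C10 through C4 and C11 to C6, with C11-C4 drawn as a double bond. The third is saturated: C8 hangs on C10, C3 hangs on C6, and C3-C8 is drawn as a single bond.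

What sits on these atoms? C9 carries the dimethylamide group through its carbonyl carbon and bears no hydrogen. C9 is bonded directly to the bridgehead C6, and C5 links it to the bridgehead C10. C5, C4 and C11 each bear one hydrogen. C3 and C8 are methylene carbons, each with two hydrogens and no other group.

What becomes of the saturated bridge? With C10-C8 and C6-C3 broken, C3 and C8 remain bonded only to one another and to their hydrogens, and C3-C8 rises to a double bond. That bridge leaves as ethene, `C=C`.

What becomes of the remaining six carbons? C10-C5 and C10-C4 gain double-bond character, and so do C9-C6 and C6-C11. New in `CN(C)C(=O)[c:9]1[cH:5][cH:10][cH:4][cH:11][cH:6]1` is the arene ring of C9, C5, C10, C4, C11 and C6, with all its ring bonds drawn alike. C10 and C6 now bear one hydrogen and their two ring neighbours, and the dimethylamide group stands on the ring at C9.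

The geometries come from B3LYP-D3(BJ)/def2-SVP; the barriers, electronic energies in the gas phase, count from the reactant at its lowest located minimum. This step's barrier reads 28.1 kcal/mol at B3LYP-D3(BJ)/def2-SVP and 25.7 kcal/mol at B3LYP-D3(BJ)/def2-TZVP, a move by -2.4 kcal/mol. That move has a median of -2.5 kcal/mol in its class (78 steps computed alike) and runs from -2.8 kcal/mol to -2.1 kcal/mol in eight of ten: this step lies inside that span. The barrier at B3LYP-D3(BJ)/def2-SVP with the class's median added came within 0.4 kcal/mol of the barrier at B3LYP-D3(BJ)/def2-TZVP in eight of ten or more of these steps: allow for as much on a next step of the class. Tried on this step: 25.6 kcal/mol expected, 25.7 kcal/mol found at B3LYP-D3(BJ)/def2-TZVP: off by 0.1 kcal/mol, inside the allowance. This step's barrier is better taken from ωB97M-V/def2-TZVP, which on the same geometries gives 34.4 kcal/mol.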